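Question: which bonds have to be made and broken in `C[N-:2][N+:4]#[C:7]c1ccc(F)cc1.C[C:8]#[CH:1]>>C[n:2]1[n:4][c:7](-c2ccc(F)cc2)[c:8](C)[cH:1]1`, and what does the calculation give for the barrier of this step?

The step drawn here, read from left to right, is a 1,3-dipolar cycloaddition of a nitrile imine to an alkyne.

Two bonds have to be made, C7-C8 and N2-C1, and no bond breaks. The nitrile imine `C[N-:2][N+:4]#[C:7]c1ccc(F)cc1` has a chain of three reacting atoms: N2 bears a methyl group and the formal negative charge, N4 bears the formal positive charge, and C7 bears a para-fluorophenyl group and is triply bonded to N4. The alkyne `[CH:1]#[C:8]C` is propyne, with a terminal C1 that bears one hydrogen and an internal C8 that bears a methyl group. The product `C[c:8]1[cH:1][n:2](C)[n:4][c:7]1-c1ccc(F)cc1` is a neutral pyrazole, a five-membered ring of N2, N4, C7, C8 and C1, with no formal charges. C7-N4 and C8-C1, both triple on the left, are ring bonds on the right.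

All barriers rest on electronic energies from B3LYP-D3(BJ)/def2-SVP; the geometries are those optimised in the gas phase, and a solvent model enters by single-point energies on them; barriers are heights above the separated molecules. For this step a barrier of 5.8 kcal/mol in the gas phase stands beside one of 6.8 kcal/mol in a conductor-like polarizable continuum model of toluene: the change of medium shifts the barrier by +1.0 kcal/mol. In the class as counted, 341 steps, this change of medium moves the barrier by +1.2 kcal/mol in the median; +0.8 kcal/mol to +1.7 kcal/mol covers eight of ten steps; this step belongs to those counted and lies within that span. Where a further step of this class comes in, the estimate of the barrier in the conductor-like model of toluene is the value in the gas phase plus 1.2 kcal/mol, plus or minus 0.5 kcal/mol, the span's greatest distance from the median; the margin is as wide as the shift scatters in the class and says nothing of a model's accuracy. On the present step 5.8 kcal/mol plus 1.2 kcal/mol comes out at 7.0 kcal/mol; computed in the conductor-like model of toluene, the barrier is 6.8 kcal/mol; the gap, 0.2 kcal/mol, lies inside the margin; with nothing added the gap would be 1.0 kcal/mol.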